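What does this step do to its atoms, and how far does its barrier move from one kind of calculation to another?

Look at the groups on the reacting atoms in the drawing: `Cl[C:6][CH2:2]c1ccco1>>Cl/[CH:6]=[CH:2]/c1ccco1`. As drawn, from left to right, this step is a 1,2-shift of hydrogen in a singlet carbene.

The reactant has a chain of two carbons between a chlorine atom and a ring. At one end stands C6, the carbene carbon, which carries the chlorine atom and is otherwise joined to C2 alone. C2 is a methylene carbon: it holds two hydrogens, one of them the named H2, and it is bonded to C6 on one side and to the ring on the other. The ring has five members, four carbons and one oxygen, with two double bonds as drawn. It is a furan, attached to C2 through the ring carbon next to the oxygen. The furan ring therefore stands on the carbon that gives up a hydrogen, and the chlorine atom stands on the carbon that receives it.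

Now the bonds. H2 is the atom that moves. The H2-C2 bond breaks and the H2-C6 bond forms, so H2 passes from one reacting carbon to its neighbour. The C2-C6 bond rises to a double bond. Every bond of the ring appears unchanged on both sides.

The product is an alkene: C6 now bears the chlorine atom and the former H2, C2 bears the ring and its other hydrogen, and the chlorine atom and the ring are drawn on opposite sides of the new double bond.

The geometries come from B3LYP-D3(BJ)/def2-SVP; the barriers, electronic energies in the gas phase, count from the reactant at its lowest located minimum. +0.4 kcal/mol: by so much this step's barrier moves from B3LYP-D3(BJ)/def2-SVP, 8.3 kcal/mol, to B3LYP-D3(BJ)/def2-TZVP, 8.7 kcal/mol. Over 117 steps of the class, computed alike, that change has a median of +1.0 kcal/mol; its middle eight tenths run from +0.3 kcal/mol to +1.8 kcal/mol: this step lies inside that span. In eight of ten or more of these steps the class's median, added to the barrier at B3LYP-D3(BJ)/def2-SVP, gave the barrier at B3LYP-D3(BJ)/def2-TZVP to within 0.8 kcal/mol: on a next step of the class computed alike allow for that much. For this step too the sum came within the allowance: 9.3 kcal/mol, 0.6 kcal/mol from its barrier at B3LYP-D3(BJ)/def2-TZVP; taken as it is, the barrier at B3LYP-D3(BJ)/def2-SVP misses that at B3LYP-D3(BJ)/def2-TZVP by 0.4 kcal/mol; this step is itself among the 117 steps counted.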